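`OC[C@H:3]1CC[O:6][CH2:4]1`

A hydroxymethyl group sits on C3, a ring carbon that also carries one hydrogen, and the ring oxygen O6 is bonded to C4, a ring methylene carbon that carries the named hydrogen H4 and one further hydrogen: `OC[C@H:3]1CC[O:6][CH2:4]1>>OC[CH2:3]CC[O+:6]=[CH-:4]`. The steps of its class are taken from two public data sets and computed anew: those in which the same pattern of bonds between the same elements forms, breaks and changes in order. The reactant is a neutral, saturated tetrahydrofuran ring with a hydroxymethyl side chain. Its five ring atoms are C3, C4, O6 and two unlabelled methylene carbons, and these two carbons link C3 to O6 in both structures. C3 and C4 are directly bonded, so C4 stands between C3 and the ring oxygen. The hydroxymethyl group takes part in none of the bond changes. H4 moves from C4 to C3: C4-H4 breaks and C3-H4 forms. C3-C4 breaks in the same step, and with that bond gone the ring is open. O6-C4 rises to a double bond. One bond thus forms, two break, and one gains in order. At the saddle point C3, C4 and H4 form a three-membered ring of reacting atoms, and O6-C4 lies outside that ring. What is new in the product is an open chain with a methylene carbon at C3, which carries the hydroxymethyl group, and a terminal carbon at C4. C4 bears a single hydrogen and a formal negative charge, and O6 bears a formal positive charge; the structure as a whole remains neutral. On geometries from B3LYP-D3(BJ)/def2-SVP throughout: electronic energies in the gas phase, with barriers from the minimum at the reactant end of the path. Between B3LYP/def2-SVP and B3LYP-D3(BJ)/def2-SVP this step's barrier moves by -0.4 kcal/mol: from 81.5 kcal/mol to 81.1 kcal/mol. Among the 223 steps of its class computed alike the median move is -0.3 kcal/mol; between -0.6 kcal/mol and +0.2 kcal/mol lie eight of ten: this step lies inside that span. The class's median move, -0.3 kcal/mol, is small: what counts on a next step of this class computed alike is the allowance: the barrier at B3LYP/def2-SVP with the median added came within 0.5 kcal/mol of the barrier at B3LYP-D3(BJ)/def2-SVP in eight of ten or more of these steps. For this step the sum is 81.2 kcal/mol and the barrier at B3LYP-D3(BJ)/def2-SVP 81.1 kcal/mol: 0.1 kcal/mol apart, within the allowance; with nothing added the two barriers lie 0.4 kcal/mol apart; this step is one of the 223 steps counted.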